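`C[C:7](=[O:5])[C@H:9](c1ccccn1)[SiH:6](C)C>>C/[C:7]([O:5][SiH:6](C)C)=[CH:9]\c1ccccn1`

`COC(OC)[C@@H:9]([C:7](C)=[O:5])[SiH:6](C)C>>COC(OC)/[CH:9]=[C:7](\C)[O:5][SiH:6](C)C`

As drawn, from left to right, either reaction is a 1,3-shift of a silyl group from carbon to oxygen.

The single change between the two structures is the group on C9: the 2-pyridyl member carries a pyridine ring there, joined through the ring carbon next to its nitrogen, and the dimethoxymethyl member carries a carbon bearing one hydrogen and two methoxy groups. Each reactant is a methyl ketone, in which C7 bears a methyl group, is double-bonded to O5 and is joined to C9. Besides the varied group, C9 holds one hydrogen and a dimethylsilyl group, whose silicon atom Si6 bears two methyl groups and one hydrogen. C9 is a stereocentre in each reactant as drawn. In both reactions the Si6-O5 bond forms and the Si6-C9 bond breaks. C7-O5 drops to a single bond, and C9-C7 rises to a double bond. The varied group therefore stands directly on a reacting atom, C9 being one end of the breaking bond. Each product is a silyl enol ether: O5 carries the dimethylsilyl group, C7 retains its methyl group, and C9 is now an alkene carbon bearing the varied group and one hydrogen.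

A gap is called only where it is larger than 1.0 kcal/mol; both members' barriers are counted from the reactant at its lowest located minimum; both kinds of energy rest on the geometries computed at B3LYP-D3(BJ)/def2-SVP, and the harmonic frequencies are computed there too; the level and the medium stay the same throughout: B3LYP-D3(BJ)/def2-SVP, in the gas phase; the free energies are for 298.15 K, each molecule taken as an ideal gas at 1 atm.

For the 2-pyridyl member the barrier in electronic energy is 27.0 kcal/mol, for the dimethoxymethyl member it is 33.3 kcal/mol: the 2-pyridyl member has the lower barrier, by 6.3 kcal/mol.

The barriers in free energy are 26.3 kcal/mol for the 2-pyridyl member and 32.8 kcal/mol for the dimethoxymethyl member, a gap of 6.5 kcal/mol with the 2-pyridyl member as the lower.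

Going from electronic energy to free energy, the barrier of the 2-pyridyl member moves by -0.7 kcal/mol, that of the dimethoxymethyl member by -0.5 kcal/mol; with its sign, as the dimethoxymethyl member's barrier less the 2-pyridyl member's, the gap reads +6.3 kcal/mol and then +6.5 kcal/mol: a move of 0.2 kcal/mol.

Taking the counted pairs of the class together, 196 pairs of 185 reactions, the sizes of the moves have these medians: 0.4 kcal/mol for a barrier, 0.5 kcal/mol for a gap; for eight of ten gaps the move is 0.9 kcal/mol or less; 127 of the pairs have a gap that is called in electronic energy: in free energy the order is kept in 105 of these, turned round in none and too close to call in 22; this pair is among those counted.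

With a further pair of the class in view, carry the gap over from electronic energy to free energy unchanged and allow 0.9 kcal/mol, which covers eight cases of ten; a barrier's own median move, 0.4 kcal/mol, does not exceed a gap's 0.5 kcal/mol; how true the harmonic treatment is lies outside these numbers.

With 0.2 kcal/mol, the move of this pair's gap lies within the allowance of 0.9 kcal/mol; and the order stands: the lower barrier is the 2-pyridyl member's in electronic energy and in free energy.

How often such an estimate holds was counted on some computed cases of the class; for further cases it may hold less often.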